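`[CH:7]#[N+:1][CH2-:2].CCS[CH:5]=[CH2:6]>>CCS[C@@H:5]1[CH2:2][N:1]=[CH:7][CH2:6]1`

`C[C:7]#[N+:1][CH2-:2].CCS[CH:5]=[CH2:6]>>CCS[C@@H:5]1[CH2:2][N:1]=[C:7](C)[CH2:6]1`

As drawn, from left to right, either reaction is a 1,3-dipolar cycloaddition of a nitrile ylide to an alkene.

The hydrogen member and the methyl member share one alkene, ethyl vinyl sulfide, in which C5 carries the ethylthio group and C6 is a methylene end. Each ylide has a methylene carbon, C2, with a formal negative charge, bonded to N1, which has a formal positive charge and a triple bond to C7. In both members two bonds form, C7-C6 and C2-C5, and no bond breaks as drawn. C6-C5 drops to a single bond. The ring that closes has five atoms: C5, C2, N1, C7 and C6. The triple bond of the ylide stands in this ring as a carbon-nitrogen double bond. The one group that is changed sits on C7, an atom that gains a bond: a hydrogen atom in the hydrogen member, a methyl group in the methyl member. Each product keeps the ethylthio group on C5 and the changed group on C7.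

The energies in both media rest on the geometries optimised in the gas phase; all barriers here are electronic energies from one level, B3LYP-D3(BJ)/def2-SVP; either member's barrier starts from the separated molecules; no lower barrier is named where the two lie within 1.0 kcal/mol.

The hydrogen member's barrier stands at 3.8 kcal/mol and the methyl member's at 2.1 kcal/mol in the gas phase: the two lie 1.7 kcal/mol apart, and the methyl member has the lower barrier.

The hydrogen member comes to a barrier of 5.0 kcal/mol in a conductor-like polarizable continuum model of toluene, the methyl member to one of 2.9 kcal/mol, a gap of 2.1 kcal/mol with the methyl member as the lower.

The barriers move by +1.2 kcal/mol for the hydrogen member and by +0.8 kcal/mol for the methyl member between the gas phase and the conductor-like model of toluene; with its sign, as the methyl member's barrier less the hydrogen member's, the gap reads -1.7 kcal/mol and then -2.1 kcal/mol: a move of 0.4 kcal/mol.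

Taking the counted pairs of the class together, 35 pairs of 53 reactions, a barrier's move has a median size of 1.0 kcal/mol, a gap's move one of 0.3 kcal/mol, and eight of ten gaps move by no more than 0.6 kcal/mol; counted over the 23 pairs whose gap is called in the gas phase: the same order in the conductor-like model of toluene in 23, the other order in none, too close to call in none; this pair is among those counted.

Where a further pair of the class comes in, the gap in the conductor-like model of toluene is estimated as the gap in the gas phase, plus or minus 0.6 kcal/mol in eight cases of ten; a single barrier is another matter: its median move, 1.0 kcal/mol, is at least twice the gap's, 0.3 kcal/mol; how true the continuum model is lies outside these numbers.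

Worked on this pair: a move of 0.4 kcal/mol, within the allowance of 0.6 kcal/mol; and the order stands: the lower barrier is the methyl member's in the gas phase and in the conductor-like model of toluene.

How often such an estimate holds was counted on some computed cases of the class; for further cases it may hold less often.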